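On the left of `O=C1CC[N+:3](=[CH2:7])[N-:9]1.C[CH:1]=[O:5]>>C[C@H:1]1[CH2:7][N:3]2CCC(=O)[N:9]2[O:5]1` stands a five-membered ring that holds a carbonyl group and two adjacent nitrogen atoms. The negatively charged N9 sits next to that carbonyl group. The positively charged N3 carries the methylene end C7 through a double bond. In the other molecule, C1 bears a methyl group and a hydrogen and is double-bonded to O5. On the right, C7 is joined to C1 and N9 is joined to O5, so two bonds form, C7-C1 and N9-O5. C7-N3 drops to a single bond, and C1-O5 drops to a single bond. The step drawn here, read from left to right, is a 1,3-dipolar cycloaddition of an azomethine imine to a carbonyl group. This way round is computed here as a rival to the other one; whether partners of these two kinds take it in an experiment is not said here.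

The computed transition state is endo. How high does it lie? Which number belongs to which kind of energy, and from which starting point is each one counted? What follows is electronic energy at ωB97M-V/def2-TZVP on geometries from B3LYP-D3(BJ)/def2-SVP in the gas phase wherever nothing else is named, with each barrier counted from the separated molecules. On that footing the calculation places the saddle point at a 22.7 kcal/mol barrier in electronic energy above the separated molecules at ωB97M-V/def2-TZVP//B3LYP-D3(BJ)/def2-SVP in the gas phase.

The bare electronic energy is the opening entry in a series of kinds of energy. With zero-point energy included, the same saddle point has a 25.2 kcal/mol barrier in electronic energy with zero-point energy above the separated molecules at ωB97M-V/def2-TZVP//B3LYP-D3(BJ)/def2-SVP in the gas phase. Enthalpy is the next kind, and it comes with a 24.0 kcal/mol barrier in enthalpy above the separated molecules at ωB97M-V/def2-TZVP//B3LYP-D3(BJ)/def2-SVP in the gas phase. The kind after that is the one whose difference between the transition state and the starting state, at a chosen temperature and standard state, enters the rate constant. For this saddle point the harmonic treatment yields a 38.7 kcal/mol barrier in free energy (harmonic, 1 atm) above the separated molecules at ωB97M-V/def2-TZVP//B3LYP-D3(BJ)/def2-SVP in the gas phase. As a shift, going from electronic energy to free energy (harmonic, 1 atm) at B3LYP-D3(BJ)/def2-SVP in the gas phase raises the barrier, counted from the separated molecules, by 16.0 kcal/mol. The treatment of low modes is a further choice, and the low modes after Grimme yield a 38.6 kcal/mol barrier in free energy (low modes after Grimme, 1 atm) above the separated molecules at ωB97M-V/def2-TZVP//B3LYP-D3(BJ)/def2-SVP in the gas phase. The standard state is another choice, which brings a 36.8 kcal/mol barrier in free energy (harmonic, 1 M) above the separated molecules at ωB97M-V/def2-TZVP//B3LYP-D3(BJ)/def2-SVP in the gas phase. Both choices at once bring a 36.7 kcal/mol barrier in free energy (low modes after Grimme, 1 M) above the separated molecules at ωB97M-V/def2-TZVP//B3LYP-D3(BJ)/def2-SVP in the gas phase.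

From where is the barrier counted? A second count of the same saddle point has a 32.6 kcal/mol barrier in electronic energy above the complex of the two partners at ωB97M-V/def2-TZVP//B3LYP-D3(BJ)/def2-SVP in the gas phase. The same zero in free energy carries a 36.3 kcal/mol barrier in free energy (harmonic, 1 M) above the complex of the two partners at ωB97M-V/def2-TZVP//B3LYP-D3(BJ)/def2-SVP in the gas phase. How far apart do the two zeros lie? Counted from the complex of the two partners the barrier in electronic energy at B3LYP-D3(BJ)/def2-SVP in the gas phase is 11.6 kcal/mol higher than counted from the separated molecules. One caution: in a basis of this size each partner borrows the other's basis functions once the two are close, which lowers the complex and the transition state by a few kcal/mol against the separated molecules (basis-set superposition).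

Where does the step lead? The step has a reaction energy in electronic energy between the minima at the two ends of the path at ωB97M-V/def2-TZVP//B3LYP-D3(BJ)/def2-SVP in the gas phase that comes to 17.6 kcal/mol. The path has a reaction energy in electronic energy between the minima at the two ends of the path at B3LYP-D3(BJ)/def2-SVP in the gas phase that comes to 24.7 kcal/mol.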